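The reactant `Cc1c(N)[cH:3][cH:6][o:2]1` is a five-membered ring made of the oxygen O2 and four carbon atoms. C6 is bonded to O2 and to C3 and carries the hydrogen H6. C3 carries a hydrogen of its own, and its other ring neighbour is the carbon that bears the amino group. The methyl group stands on the remaining ring carbon, which is also bonded to O2. In the product `CC1=C(N)[CH2:3][C-:6]=[O+:2]1` the former H6 stands on C3, so C3 has become a methylene carbon. C6 is left with two neighbours only, C3 and O2, and is drawn with a negative formal charge, while O2 is drawn with a positive one. The two substituents keep their places, and a double bond is drawn between the carbons that bear them. Two bonds to hydrogen change as drawn: C6-H6 breaks and C3-H6 forms. Between the carbons, C3-C6 drops to a single bond in the drawn product, and C6-O2 rises to a double bond. The hydrogen moves between neighbouring atoms, so at the saddle point the reacting atoms C3, C6 and H6 form a ring of three atoms. The saddle point and the minima on both sides of it were optimised at B3LYP-D3(BJ)/def2-SVP, and every other level enters as a single point on those geometries. How high is the climb to this saddle point, and how much energy separates the two ends of the path? As a convention, energies are given in electronic energy at B3LYP-D3(BJ)/def2-SVP in the gas phase, unless something else is named, and a barrier is counted from the minimum at the reactant end of the path. For the climb the calculation gives a barrier of 69.4 kcal/mol in electronic energy above the minimum at the reactant end of the path at B3LYP-D3(BJ)/def2-SVP in the gas phase. Between the two ends it gives a reaction energy of 55.8 kcal/mol in electronic energy between the minima at the two ends of the path at B3LYP-D3(BJ)/def2-SVP in the gas phase. What does the same functional give once the dispersion term is left out? The calculation then gives a barrier of 69.3 kcal/mol in electronic energy above the minimum at the reactant end of the path at B3LYP/def2-SVP//B3LYP-D3(BJ)/def2-SVP in the gas phase. According to the calculation, at B3LYP-D3(BJ)/def2-SVP, in electronic energy, the D3(BJ) dispersion term moves the barrier, counted from the minimum at the reactant end of the path, by 0.1 kcal/mol, which counts as about the same. Beside it stands a reaction energy of 55.9 kcal/mol in electronic energy between the minima at the two ends of the path at B3LYP/def2-SVP//B3LYP-D3(BJ)/def2-SVP in the gas phase. What does the other functional, with its own basis set, make of the same step? There the calculation gives a barrier of 65.9 kcal/mol in electronic energy above the minimum at the reactant end of the path at ωB97M-V/def2-TZVP//B3LYP-D3(BJ)/def2-SVP in the gas phase. For the two ends of the path it gives a reaction energy of 52.3 kcal/mol in electronic energy between the minima at the two ends of the path at ωB97M-V/def2-TZVP//B3LYP-D3(BJ)/def2-SVP in the gas phase. Set against the level of the geometries, the calculation finds that going from B3LYP-D3(BJ)/def2-SVP to ωB97M-V/def2-TZVP//B3LYP-D3(BJ)/def2-SVP, in electronic energy in the gas phase, lowers the barrier, counted from the minimum at the reactant end of the path, by 3.5 kcal/mol.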